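`CC(C)(C)O/[CH:9]=[CH:1]\[CH2:5][O:2][C:7]#[N:6]>>CC(C)(C)O[C@H:9]([CH:1]=[CH2:5])[N:6]=[C:7]=[O:2]`

`C1CCC(/[CH:9]=[CH:1]\[CH2:5][O:2][C:7]#[N:6])C1>>C1CCC([C@@H:9]([N:6]=[C:7]=[O:2])[CH:1]=[CH2:5])C1`

Taken from left to right as drawn, the one reaction is a [3,3]-sigmatropic rearrangement of an allylic cyanate or thiocyanate to an isocyanate or isothiocyanate and so is the other.

The two reactions differ in one group: the tert-butoxy member carries a tert-butoxy group on C9 where the cyclopentyl member carries a cyclopentyl group. On the left-hand side of each reaction stands an allylic cyanate, a three-carbon chain of C9, C1 and C5 with the oxygen O2 on the methylene carbon C5 and the cyano group, C7 and N6, on O2. On the right-hand side stands an isocyanate, with the nitrogen N6 on C9 and a vinyl unit, C1 and C5, on the same carbon. In both members the right-hand side has the new bond N6-C9, and O2-C5 is lost. C5-C1 rises to a double bond and C1-C9 drops to a single bond. C7-O2 rises to a double bond, and N6-C7 changes from a triple to a double bond. The changed group sits directly on C9, an atom whose bonds change, on both sides of each reaction. In the tert-butoxy member the group is attached to C9 through its oxygen, in the cyclopentyl member through a carbon of the five-membered ring.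

Lower means more negative or less positive, and a lower member is named only where the two differ by more than 1.0 kcal/mol; only the kind of energy changes; level and medium stay B3LYP-D3(BJ)/def2-SVP and the gas phase; both reaction energies are defined alike: the difference between the reactant and the product, each at its lowest located minimum, with the left-hand side subtracted; neither kind of energy has structures of its own: structures and harmonic frequencies are those of B3LYP-D3(BJ)/def2-SVP; zero-point correction means adding, for each molecule, the energy that its harmonic vibrations keep at absolute zero.

For the reaction energy in electronic energy the calculation returns -24.4 kcal/mol for the tert-butoxy member and -30.2 kcal/mol for the cyclopentyl member; the difference comes to 5.8 kcal/mol, and the lower value belongs to the cyclopentyl member.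

The tert-butoxy member's reaction energy in the zero-point-corrected energy amounts to -24.6 kcal/mol, the cyclopentyl member's to -30.1 kcal/mol: the cyclopentyl member is lower in reaction energy by 5.5 kcal/mol.

On paper, the cyclopentyl member's reaction forwards and the tert-butoxy member's backwards add up to an exchange, whose energy is the cyclopentyl member's reaction energy less the tert-butoxy member's.

From electronic energy to the zero-point-corrected energy, -0.2 kcal/mol is the shift of the tert-butoxy member's reaction energy and +0.1 kcal/mol that of the cyclopentyl member's; the difference reads -5.8 kcal/mol in electronic energy and -5.5 kcal/mol in the zero-point-corrected energy and so changes by 0.3 kcal/mol.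

From 147 reactions of this class 205 pairs were formed and counted: the median shift of a reaction energy is 0.4 kcal/mol in size, the median change of a difference 0.2 kcal/mol; eight in ten differences change by 0.4 kcal/mol or less; for the 151 pairs that can be ranked in electronic energy, the ranking in the zero-point-corrected energy is the same in 148, reversed in none and too close to call in 3; this pair was itself counted.

For one more pair from the class, take the difference as it stands in electronic energy and use that value in the zero-point-corrected energy: eight pairs out of ten stay within 0.4 kcal/mol; the lower member stays the lower in 148 of 151 pairs that can be ranked; single reaction energies are shifted at least twice as much, 0.4 kcal/mol against 0.2 kcal/mol in the median; what is measured is the change of the kind of energy, not the error of the harmonic treatment.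

In this pair the difference changes by 0.3 kcal/mol, within the rule's 0.4 kcal/mol; the ranking is the same both times: the cyclopentyl member lies lower in electronic energy and in the zero-point-corrected energy.

How often such an estimate holds was counted on some computed cases of the class; for further cases it may hold less often.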